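`C1CC1[C:1]([CH:9]=[CH2:6])=[CH2:4].COC(=O)C[CH:2]=[O:5]`

Start with what you can see in the drawing. C1 of the diene carries a cyclopropyl group, and C4 and C6 are the two methylene ends of the diene. C9 sits between C1 and C6 and carries only hydrogen. On the other partner, the aldehyde carbon C2 bears a methylene group that leads on to a methyl ester, and O5 is the aldehyde oxygen. Here is the step as drawn: `C1CC1[C:1]([CH:9]=[CH2:6])=[CH2:4].COC(=O)C[CH:2]=[O:5]>>COC(=O)C[C@H:2]1[CH2:6][CH:9]=[C:1](C2CC2)[CH2:4][O:5]1`.

The step drawn here, read from left to right, is a hetero-Diels-Alder reaction of a diene with a heterodienophile.

Which bonds have to change? C6-C2 forms and C4-O5 forms, so a six-membered ring closes. In the drawing, C2-O5, C1-C4 and C6-C9 each drop to a single bond, and C9-C1 rises to a double bond.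

What would you expect from these structures? The forecaster reasoned that the carbonyl pi bond was strong and poorly matched in energy with a hydrocarbon diene. The forecaster expected the weak donor on the diene and the inductively activated aldehyde to bring the barrier down from a plain case. It reasoned that trading a carbon-oxygen pi bond and a carbon-carbon pi bond for two sigma bonds would release energy, though less than an all-carbon case would.

So how high is the barrier? Unless something else is named, barriers are counted from the separated molecules and given in electronic energy, in the gas phase, at ωB97M-V/def2-TZVP//B3LYP-D3(BJ)/def2-SVP. The calculation gives a barrier that comes to 23.6 kcal/mol above the separated molecules, in electronic energy at ωB97M-V/def2-TZVP//B3LYP-D3(BJ)/def2-SVP in the gas phase. The blind forecast of 23.0 kcal/mol for the barrier in electronic energy above the separated molecules at ωB97M-V/def2-TZVP//B3LYP-D3(BJ)/def2-SVP in the gas phase lies 0.6 kcal/mol under the calculated value and counts as a hit.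

Now take the same saddle point through the kinds of energy. Zero-point energy comes next, and with it you have a barrier that comes to 25.8 kcal/mol above the separated molecules, in electronic energy with zero-point energy at ωB97M-V/def2-TZVP//B3LYP-D3(BJ)/def2-SVP in the gas phase.

What is the enthalpy of activation? It is the heat content of the saddle point minus that of the starting molecules, with their thermal motion included. For this step you find a barrier that comes to 24.8 kcal/mol above the separated molecules, in enthalpy at ωB97M-V/def2-TZVP//B3LYP-D3(BJ)/def2-SVP in the gas phase.

Free energy brings a barrier that comes to 39.3 kcal/mol above the separated molecules, in free energy (harmonic, 1 atm) at ωB97M-V/def2-TZVP//B3LYP-D3(BJ)/def2-SVP in the gas phase. Treat the low modes after Grimme, and you reach a barrier that comes to 40.3 kcal/mol above the separated molecules, in free energy (low modes after Grimme, 1 atm) at ωB97M-V/def2-TZVP//B3LYP-D3(BJ)/def2-SVP in the gas phase. Change the standard state, and the harmonic treatment offers a barrier that comes to 37.4 kcal/mol above the separated molecules, in free energy (harmonic, 1 M) at ωB97M-V/def2-TZVP//B3LYP-D3(BJ)/def2-SVP in the gas phase. The Grimme treatment then offers a barrier that comes to 38.4 kcal/mol above the separated molecules, in free energy (low modes after Grimme, 1 M) at ωB97M-V/def2-TZVP//B3LYP-D3(BJ)/def2-SVP in the gas phase.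

Where does the count begin? So far it has begun at the separated molecules. Now take the complex of the two partners as your zero, and you get a barrier that comes to 26.6 kcal/mol above the complex of the two partners, in electronic energy at ωB97M-V/def2-TZVP//B3LYP-D3(BJ)/def2-SVP in the gas phase. The same zero yields a barrier that comes to 30.3 kcal/mol above the complex of the two partners, in free energy (harmonic, 1 atm) at ωB97M-V/def2-TZVP//B3LYP-D3(BJ)/def2-SVP in the gas phase.

Where does the step lead? The two sides show a -30.6 kcal/mol reaction energy between the separate, relaxed molecules of the two sides, in electronic energy at ωB97M-V/def2-TZVP//B3LYP-D3(BJ)/def2-SVP in the gas phase. The blind forecast of -20.0 kcal/mol for the reaction energy in electronic energy between the separate, relaxed molecules of the two sides at ωB97M-V/def2-TZVP//B3LYP-D3(BJ)/def2-SVP in the gas phase lies 10.6 kcal/mol over the calculated value. The path has a -25.2 kcal/mol reaction energy between the minima at the two ends of the path, in electronic energy at ωB97M-V/def2-TZVP//B3LYP-D3(BJ)/def2-SVP in the gas phase. The same path shows a -22.8 kcal/mol reaction energy between the minima at the two ends of the path, in electronic energy at B3LYP-D3(BJ)/def2-SVP in the gas phase.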